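Tert-butyl member: `CC(C)(C)[C:7]1=[CH:2][CH2:3][CH2:5]1>>CC(C)(C)[C:7]([CH:2]=[CH2:3])=[CH2:5]`

Cyano member: `N#C[C:7]1=[CH:2][CH2:3][CH2:5]1>>N#C[C:7]([CH:2]=[CH2:3])=[CH2:5]`

Each of the two reactions drawn here, read from left to right, is an electrocyclic ring opening of a cyclobutene.

Single change: the tert-butyl member carries a tert-butyl group on C7, and the cyano member carries a cyano group on that same atom. Everything else in the two drawings is identical. Each reactant is a four-membered ring running C7, C2, C3, C5 and back to C7, with the double bond between C7 and C2 and with C3 and C5 as methylene carbons. In both reactions C3-C5 breaks, and the ring opens there. No bond forms between atoms that were apart. C2-C7 drops to a single bond. C3-C2 rises to a double bond, and so does C7-C5. The changed group sits on C7, which is no end of the breaking bond; C7 is bonded directly to C5, one end of it. Each product is an open-chain butadiene with methylene ends C3 and C5, and the group stays on the inner carbon C7.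

Every barrier below is an electronic energy at B3LYP-D3(BJ)/def2-SVP; either member's barrier starts from the reactant at its lowest located minimum; a gap is called only where it is larger than 1.0 kcal/mol; both media use one set of geometries, optimised in the gas phase. In the gas phase, the tert-butyl member has a barrier of 36.9 kcal/mol and the cyano member one of 35.7 kcal/mol; the gap is 1.2 kcal/mol, and the lower barrier is the cyano member's. For the tert-butyl member the barrier in a conductor-like polarizable continuum model of acetonitrile is 36.7 kcal/mol, for the cyano member it is 35.1 kcal/mol: the cyano member has the lower barrier, by 1.6 kcal/mol. The change from the gas phase to the conductor-like model of acetonitrile moves the tert-butyl member's barrier by -0.2 kcal/mol and the cyano member's by -0.6 kcal/mol; with its sign, as the cyano member's barrier less the tert-butyl member's, the gap reads -1.2 kcal/mol and then -1.6 kcal/mol: a move of 0.4 kcal/mol. Taking the counted pairs of the class together, 177 pairs of 120 reactions, barriers move by 0.2 kcal/mol in the median, gaps by 0.2 kcal/mol, each taken without its sign; in eight of ten pairs the gap moves by 0.4 kcal/mol at most; of the 110 pairs whose gap is called in the gas phase, the order in the conductor-like model of acetonitrile is the same in 108, the reverse in none and too close to call in 2; the count takes in this pair too. For a further pair of this class, the gap in the conductor-like model of acetonitrile is usually found within 0.4 kcal/mol of the gap in the gas phase; a barrier's own median move, 0.2 kcal/mol, does not exceed a gap's 0.2 kcal/mol; the 0.4 kcal/mol comes from the spread of the gaps' moves and says nothing of the error of the continuum model. Here the gap moves by 0.4 kcal/mol, which is within the allowance of 0.4 kcal/mol; and the order stands: the lower barrier is the cyano member's in the gas phase and in the conductor-like model of acetonitrile.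

How often such an estimate holds was counted on some computed cases of the class; for further cases it may hold less often.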